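The structures as drawn, `C[C:3](=[CH2:9])[C:8](c1ccc(F)cc1)=[N+:7]=[N-:2]>>C[C:3]1=[C:8](c2ccc(F)cc2)[N:7]=[N:2][CH2:9]1`, place a para-fluorophenyl group on the diazo carbon C8. Next to C8 stands C3, which carries a methyl group and the methylene end C9. At the other end of the diazo group sits the terminal nitrogen N2, which bears no substituent. The open chain has to close on itself.

As drawn, from left to right, this step is a 1,5-electrocyclisation of a vinyldiazo compound to a 3H-pyrazole.

C9-N2 forms. The product holds a ring of five atoms, with the methyl group and the aryl group on neighbouring ring carbons. C9-C3 and C8-N7 drop to single bonds, and C3-C8 rises to a double bond. Charges are IAO charges and bond orders are Wiberg bond orders in the IAO basis, at B3LYP-D3(BJ)/def2-SVP.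

How long is the new bond at the transition state, and how far has it come there? What has happened meanwhile to the bonds along the chain? Which way does charge pass between the two joining atoms?

The optimised saddle point has a C9-N2 distance of 2.22 Å at the transition state, set against a C9-N2 distance of 1.46 Å at the product end of the path. The new bond appears as C9-N2 with a bond order of 0.41 at the transition state, and C9-N2 stands at 37% of its change in bond order. Along the chain the calculation has C3-C8 with a bond order of 1.33, C9-C3 with a bond order of 1.46 and N7-N2 with a bond order of 2.11.

For the joining atoms, the calculation places N2 with a charge of -0.12 e at the reactant end of the path beside C9 with a charge of -0.32 e. Then come N2 with a charge of -0.09 e at the transition state and C9 with a charge of -0.35 e.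

Does the path pass through any stage between the two ends, and where on it does the saddle point lie? Along the path the bonds change in one stage. This is an early transition state.

How high is the barrier, and where does the step end? Barriers are counted from the reactant at its lowest located minimum; unless something else is named they are given in electronic energy, in the gas phase, at ωB97M-V/def2-TZVP//B3LYP-D3(BJ)/def2-SVP. The calculation gives a barrier in electronic energy above the reactant at its lowest located minimum at ωB97M-V/def2-TZVP//B3LYP-D3(BJ)/def2-SVP in the gas phase that comes to 24.7 kcal/mol. The step closes with a reaction energy in electronic energy between the separate, relaxed molecules of the two sides at ωB97M-V/def2-TZVP//B3LYP-D3(BJ)/def2-SVP in the gas phase that comes to -16.8 kcal/mol.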